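What has to happen to the bonds in `CN1[CH2:5][CH:7]=[C:8](Br)[CH2:9]1>>Cn1[cH:5][cH:7][c:8](Br)[cH:9]1.[H][H]`, and how high is the barrier of this step?

Take it one bond at a time. H5-H9 has to be made, and H5-C5 and C9-H9 have to be broken. The step drawn here, read from left to right, is a loss of dihydrogen from a five-membered ring (a 1,4-elimination across the ring).

Now look at the starting molecule, `CN1[CH2:5][CH:7]=[C:8](Br)[CH2:9]1`. Its ring has five atoms: the nitrogen, C5, C7, C8 and C9. The nitrogen carries a methyl group and is bonded to C5 and to C9. Each of those two carbons is a methylene carbon with two hydrogens: C5 holds H5 and one unnamed hydrogen, and C9 holds H9 and one unnamed hydrogen. Between them stand C7 and C8, joined by the one double bond of the ring. C7 is the ring neighbour of C5 and bears a single hydrogen. C8 is the ring neighbour of C9 and bears the bromine.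

Now follow the atoms that react. H5 comes off C5 and H9 comes off C9, and the two of them leave the ring as a molecule of dihydrogen, `[H][H]`. In the ring, C5-C7 rises to a double bond, C8-C9 rises to a double bond, and C7-C8 drops to a single bond. The new ring, in `Cn1[cH:5][cH:7][c:8](Br)[cH:9]1`, is a pyrrole ring with two double bonds. C5 and C9 now each bear one hydrogen, and the methyl group and the bromine stand where they were drawn, on the nitrogen and on C8.

Both barriers are electronic energies in the gas phase, counted from the reactant at its lowest located minimum, on geometries from B3LYP-D3(BJ)/def2-SVP. 48.2 kcal/mol at B3LYP/def2-SVP, 46.7 kcal/mol at B3LYP-D3(BJ)/def2-SVP: this step's barrier moves by -1.5 kcal/mol between the two. In its class, 149 steps computed alike, the same change comes to -1.5 kcal/mol in the median and to between -2.1 kcal/mol and -0.9 kcal/mol in eight of ten: this step lies inside that span. In eight of ten or more of these steps the class's median, added to the barrier at B3LYP/def2-SVP, gave the barrier at B3LYP-D3(BJ)/def2-SVP to within 0.6 kcal/mol: on a next step of the class computed alike allow for that much. For this step the sum is 46.7 kcal/mol and the barrier at B3LYP-D3(BJ)/def2-SVP 46.7 kcal/mol: 0.0 kcal/mol apart, within the allowance.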